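`FC(F)(F)[N+:8](=[O:9])[O-:4].C[C:5]#[C:3]C`

What happens to the barrier when the group on N8 of this nitro compound is changed from trifluoromethyl to methoxycarbonyl?

Start with the drawing, `FC(F)(F)[N+:8](=[O:9])[O-:4].C[C:5]#[C:3]C>>C[C:5]1=[C:3](C)[O:4][N:8](C(F)(F)F)[O:9]1`. N8 carries two oxygens, O4 and O9, and one other group. That group is the one change: trifluoromethyl in one member, methoxycarbonyl in the other. It sits directly on N8, a reacting atom, and it is bonded there through a carbon of its own. The alkyne carbons C3 and C5 each bear a methyl group in both members. O9-C5 forms and O4-C3 forms, so a ring of five atoms closes, with N8 in the ring and the varied group attached to N8.

The forecaster reasoned that everything would come down to what the group on N8 would do to the nitro unit. It expected both groups to help by lowering the empty orbital of that unit. The forecaster reasoned that the trifluoromethyl group would pull density off N8 more strongly, through its bonds alone. The forecaster argued that the carbonyl of the methoxycarbonyl group would conjugate with the nitro unit and stabilize the planar reactant. That conjugation should be largely lost as N8 turned pyramidal, and the forecaster expected an extra distortion penalty from this. The forecaster concluded that the trifluoromethyl member would have the lower barrier, and it guessed the size of the gap as well.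

What follows is electronic energy at ωB97M-V/def2-TZVP on geometries from B3LYP-D3(BJ)/def2-SVP in the gas phase wherever nothing else is named, with each barrier counted from the separated molecules. The blind forecast that the trifluoromethyl member would have the lower barrier holds: the barrier in electronic energy above the separated molecules at ωB97M-V/def2-TZVP//B3LYP-D3(BJ)/def2-SVP in the gas phase for the trifluoromethyl member, 23.6 kcal/mol, is lower than that for the methoxycarbonyl member, 24.8 kcal/mol. From one member to the other, the barrier in electronic energy above the separated molecules at ωB97M-V/def2-TZVP//B3LYP-D3(BJ)/def2-SVP in the gas phase of the methoxycarbonyl member lies 1.2 kcal/mol above that of the trifluoromethyl member. On the width of that gap, the blind forecast of 3.0 kcal/mol for the gap by which the trifluoromethyl member would lie below the other, both barriers taken in electronic energy above the separated molecules at ωB97M-V/def2-TZVP//B3LYP-D3(BJ)/def2-SVP in the gas phase, came out 1.8 kcal/mol too large, which counts as a hit.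

Now look inside each transition state. N8 carries the change, and its two oxygens are the atoms that take the new bonds. The bonds to ask about next are O9-C5 and O4-C3. The bond orders are of Wiberg's kind, in the IAO basis, at B3LYP-D3(BJ)/def2-SVP. O9-C5 at the transition state of the trifluoromethyl member, 2.00 Å, and O4-C3, 2.01 Å, are about the same, and O9-C5 and O4-C3 are about equally far along at the transition state of the trifluoromethyl member. O9-C5 at the transition state of the methoxycarbonyl member, 1.99 Å, and O4-C3, 2.01 Å, are about the same, and at the transition state of the methoxycarbonyl member, O9-C5 and O4-C3 are about equally far along. Setting the two saddle points side by side, the two members are about the same in the O9-C5 distance, the O4-C3 distance, the mean share of their change in bond order that the two forming bonds have made and the synchronicity, all at the transition state. As for the place of these points on the path, the transition state is early in both members.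

Then comes the end of the step, the closed ring. The trifluoromethyl member comes to a reaction energy for the trifluoromethyl member of -34.4 kcal/mol in electronic energy between the separate, relaxed molecules of the two sides at ωB97M-V/def2-TZVP//B3LYP-D3(BJ)/def2-SVP in the gas phase. The methoxycarbonyl member comes to a reaction energy for the methoxycarbonyl member of -33.4 kcal/mol in electronic energy between the separate, relaxed molecules of the two sides at ωB97M-V/def2-TZVP//B3LYP-D3(BJ)/def2-SVP in the gas phase.

For a second reading of the two barriers, the barrier in electronic energy above the separated molecules at B3LYP-D3(BJ)/def2-SVP in the gas phase for the methoxycarbonyl member, 18.7 kcal/mol, is higher than that for the trifluoromethyl member, 17.5 kcal/mol.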